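`C[Si](C)(C)[N:7]=[N+:4]=[N-:2].COC[CH:3]=[CH2:5]>>COC[C@H:3]1[N:2]=[N:4][N:7]([Si](C)(C)C)[CH2:5]1`

`C[Si](C)(C)[N:7]=[N+:4]=[N-:2].O=[N+]([O-])[CH:3]=[CH2:5]>>C[Si](C)(C)[N:7]1[N:4]=[N:2][C@H:3]([N+](=O)[O-])[CH2:5]1`

Taken from left to right as drawn, the one reaction is a 1,3-dipolar cycloaddition of an azide to an alkene and so is the other.

The single change: C3 carries a methoxymethyl group in the methoxymethyl member and a nitro group in the nitro member. Left-hand side of both: two separate molecules. One is trimethylsilyl azide, the chain N7, N4, N2 with silicon on N7, a positive formal charge on N4 and a negative one on N2. The other is the alkene, C3 double-bonded to the terminal methylene carbon C5. Right-hand side of both: one molecule, with a ring of five atoms made of C3, N2, N4, N7 and C5. New on the right: N7-C5 forms and N2-C3 forms, two new bonds, each joining an end of the azide chain to an alkene carbon. Gone from the left: the double bonds of N7-N4 and C5-C3, each of which drops to a single bond, and both formal charges on the azide chain. The changed group sits on C3 on both sides, directly on an atom whose bonds change: an alkene carbon on the left, a ring carbon bonded to N2 on the right. In the methoxymethyl member the group's methylene carbon is bonded to C3, with its oxygen one atom beyond that; in the nitro member the group's nitrogen is bonded to C3.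

A difference of 1.0 kcal/mol or less is too close to call; above that, the lower reaction energy is the more negative or less positive one; reactants and products keep the structures optimised at B3LYP-D3(BJ)/def2-SVP, at whichever level their energy is computed; right-hand side less left-hand side, taken between the separate, relaxed molecules of the two sides: that is either member's reaction energy; the reaction energies compared are electronic ones, for the gas phase.

The reaction energies at B3LYP-D3(BJ)/def2-SVP are -23.6 kcal/mol (the methoxymethyl member) and -21.4 kcal/mol (the nitro member); the difference comes to 2.2 kcal/mol, and the lower value belongs to the methoxymethyl member.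

At B3LYP-D3(BJ)/def2-TZVP the methoxymethyl member shows a reaction energy of -16.2 kcal/mol, the nitro member one of -14.9 kcal/mol; the methoxymethyl member's reaction energy is the lower of the two, by 1.3 kcal/mol.

The difference, the nitro member's reaction energy less the methoxymethyl member's, is itself a reaction energy: that of a formal exchange, the nitro member's reaction run forwards and the methoxymethyl member's run backwards.

As the level changes, the methoxymethyl member's reaction energy shifts by +7.4 kcal/mol, the nitro member's by +6.5 kcal/mol; that takes the difference from +2.2 kcal/mol to +1.3 kcal/mol: a change of 0.9 kcal/mol.

In this class, where 490 pairs of 505 reactions are counted, a pair's difference changes by a median of 0.4 kcal/mol, against 6.8 kcal/mol for a reaction energy alone, both as sizes; in eight pairs out of ten the change is 0.9 kcal/mol or less; 350 pairs can be ranked at B3LYP-D3(BJ)/def2-SVP, and at B3LYP-D3(BJ)/def2-TZVP the ranking is unchanged in 299, reversed in 1 and lost, as too close, in 50; that count includes this pair.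

On a further pair from this class, take the difference at B3LYP-D3(BJ)/def2-TZVP to be its value at B3LYP-D3(BJ)/def2-SVP: within 0.9 kcal/mol of that value eight times out of ten; of the 350 ranked pairs the ranking survives in 299; one reaction energy alone shifts by 6.8 kcal/mol in the median, at least double the 0.4 kcal/mol of a difference; agreement between the two settings is counted; the accuracy of either level is a separate matter.

The rule, applied to this pair, misses by 0.9 kcal/mol, within the 0.9 kcal/mol allowed; the ranking is the same both times: the methoxymethyl member lies lower at B3LYP-D3(BJ)/def2-SVP and at B3LYP-D3(BJ)/def2-TZVP.

How often such an estimate holds was counted on some computed cases of the class; for further cases it may hold less often.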